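`c1coc(C[S:7][O:8][CH2:6][C:3]#[CH:9])n1`

Question: which bonds change between the labelled atoms of this step, what barrier does it carry in two kinds of calculation, and where does that barrier stand among steps of its class?

As drawn, the sulfur atom S7 of the reactant is bonded to two atoms, the oxygen O8 and an unlabelled methylene carbon, and that methylene joins S7 to the carbon between the ring oxygen and the ring nitrogen of a five-membered oxazole ring: `c1coc(C[S:7][O:8][CH2:6][C:3]#[CH:9])n1>>c1coc(C[S@:7]([CH:9]=[C:3]=[CH2:6])=[O:8])n1`. As drawn, from left to right, this step is a [2,3]-sigmatropic rearrangement of a propargylic sulfenate to an allenyl sulfoxide.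

O8 is the bridge from S7 to the carbon chain: its second bond goes to C6, a methylene carbon with two hydrogens. C6 is bonded to C3, which carries no hydrogen, and C3 is joined by a triple bond to C9, the chain end, which bears one hydrogen. S7, O8, C6, C3 and C9 thus stand in one open chain, with S7 at one end and C9 at the other. The oxazole ring and its methylene link are attached to S7 alone; none of their atoms is labelled, and none of their bonds stands among those that change.

One bond breaks and one forms: C6-O8 breaks, and C9-S7 forms between the two ends of the chain. At the saddle point the reacting atoms S7, O8, C6, C3 and C9 form a ring of five atoms. C3-C6 rises to a double bond, O8-S7 rises to a double bond, and C9-C3, triple in the reactant, is drawn as a double bond in the product. New in the product is the allenyl group on sulfur: C9 now bears S7 and its hydrogen, O8 is bonded to S7 alone, and S7 is drawn with a defined configuration.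

Electronic energies in the gas phase, barriers from the reactant at its lowest located minimum; both levels on geometries from B3LYP-D3(BJ)/def2-SVP. This step's barrier reads 25.0 kcal/mol at B3LYP/def2-SVP and 21.0 kcal/mol at B3LYP-D3(BJ)/def2-SVP, a move by -4.0 kcal/mol. The class's own record, 65 steps computed alike: a median move of -2.3 kcal/mol, eight of ten from -4.0 kcal/mol to -0.8 kcal/mol: this step lies at the lower edge of that span. The barrier at B3LYP/def2-SVP with the class's median added came within 1.7 kcal/mol of the barrier at B3LYP-D3(BJ)/def2-SVP in eight of ten or more of these steps: allow for as much on a next step of the class. For this step the sum is 22.7 kcal/mol and the barrier at B3LYP-D3(BJ)/def2-SVP 21.0 kcal/mol: 1.7 kcal/mol apart, within the allowance; taken as it is, the barrier at B3LYP/def2-SVP misses that at B3LYP-D3(BJ)/def2-SVP by 4.0 kcal/mol; this step is itself among the 65 steps counted.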